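Notes on this step, straight from the drawing. In `C[CH:5]=O`, acetaldehyde, the carbonyl carbon C5 bears a methyl group, a doubly bonded oxygen and the aldehyde hydrogen H5. In `C/[N:6]=[CH:4]/O`, a hydroxy imine, C4 bears a hydroxyl group and one hydrogen and is double-bonded to N6. N6 bears a methyl group and, as drawn, has no hydrogen of its own. The whole step as drawn: `C[CH:5]=O.C/[N:6]=[CH:4]/O>>C[NH:6][CH:4](O)[C:5](C)=O`.

A carbon-carbon bond forms, a hydrogen-nitrogen bond forms, a carbon-hydrogen bond breaks and a carbon-nitrogen double bond becomes a single bond: this step and the other members of its class, steps that start from two molecules, taken from a public data set and computed anew, share this pattern of bonds. The class takes in which changing bonds share an atom and leaves out all else in a structure; in size the members go up to 10 non-hydrogen atoms.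

Acetaldehyde brings C5 and H5 to the step; the hydroxy imine brings C4 and N6. The aldehyde carbon-hydrogen bond adds across the double bond of the imine. C4-C5 forms, between the carbonyl carbon and the imine carbon. C5-H5 breaks and N6-H5 forms, with the hydrogen on the imine nitrogen. C4-N6 drops to a single bond. At the saddle point the reacting atoms C4, C5, H5 and N6 form a ring of four atoms.

The two molecules end as one, `C[NH:6][CH:4](O)[C:5](C)=O`. Its C5 is a ketone carbon attached to C4, C4 is a saturated carbon bearing the hydroxyl group, and N6 is an amine nitrogen bearing the former H5.

B3LYP-D3(BJ)/def2-SVP for energies, geometries and harmonic frequencies alike, ideal gases at 298.15 K and 1 atm each; in this class two molecules meet at the saddle point, and barriers count from the separated molecules. A free energy of activation holds more than the electronic barrier: the changes in zero-point energy and thermal enthalpy, and the entropy change times minus the temperature. +12.4 kcal/mol: that is the correction of this step, whose barrier is 70.5 kcal/mol in electronic energy and 82.9 kcal/mol in free energy. The entropy term alone comes to +13.8 kcal/mol: at the saddle point two molecules move as one unit, and free motion has turned into vibration. +9.0 kcal/mol is the median correction over 75 of the class's steps, and +7.4 kcal/mol to +11.2 kcal/mol holds four in five of them; the step told here lies over that range. To estimate a further step of this class, add 9.0 kcal/mol to its electronic barrier and expect to be within 2.2 kcal/mol, as for at least four in five counted steps. Applied here the rule yields 79.5 kcal/mol, the calculation 82.9 kcal/mol; that leaves 3.4 kcal/mol, which is outside the margin.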